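`C[C:8]#[N+:9][CH2-:1].CC(C)[C:3]#[C:2]C>>CC(C)[C:3]1=[C:2](C)[C:8](C)=[N:9][CH2:1]1`

`[CH:8]#[N+:9][CH2-:1].CC(C)[C:3]#[C:2]C>>CC(C)[C:3]1=[C:2](C)[CH:8]=[N:9][CH2:1]1`

The two reactions drawn here belong to one class: read from left to right, each is a 1,3-dipolar cycloaddition of a nitrile ylide to an alkyne.

The single change between the two structures: C8 of the ylide carries a methyl group in the methyl member and a hydrogen in the hydrogen member. That group sits directly on C8, an atom that gains a bond. Everything else in the drawings is shared. The ylide is a three-atom chain: C8 is triple-bonded to N9, which carries the formal positive charge, and N9 is singly bonded to C1, a methylene end with the formal negative charge. The alkyne is unsymmetrical: C2 bears a methyl group, C3 bears an isopropyl group, and a triple bond joins the two. In both members two bonds form, C8-C2 and C1-C3, and no bond breaks as drawn. C2-C3, triple in the alkyne, is drawn double in the product, and the ylide's carbon-nitrogen triple bond is drawn double as well. Each product is a neutral five-membered ring holding one nitrogen. Its ring atoms run C1, C3, C2, C8, N9, with C1 a methylene, the isopropyl group on C3, a methyl group on C2, and on C8 the methyl group or the hydrogen of the member in question.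

Every barrier below is computed at B3LYP-D3(BJ)/def2-SVP in the gas phase; which barrier is the lower is said only for gaps over 1.0 kcal/mol; the geometries come from B3LYP-D3(BJ)/def2-SVP for both kinds of energy, the harmonic frequencies from the same level; for either member a barrier is the height above the separated molecules; to get the zero-point-corrected energy, the harmonic vibrations' zero-point energy is added to the electronic energy.

In electronic energy the calculation gives 9.0 kcal/mol for the methyl member and 10.1 kcal/mol for the hydrogen member, a gap of 1.1 kcal/mol with the methyl member as the lower.

The methyl member comes to a barrier of 9.9 kcal/mol in the zero-point-corrected energy, the hydrogen member to one of 11.4 kcal/mol: the two lie 1.5 kcal/mol apart, and the methyl member has the lower barrier.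

With the change of the kind of energy the methyl member's barrier moves by +0.9 kcal/mol and the hydrogen member's by +1.3 kcal/mol; taken as the hydrogen member's barrier less the methyl member's, the gap is +1.1 kcal/mol in electronic energy and +1.5 kcal/mol in the zero-point-corrected energy, a move of 0.4 kcal/mol.

Taking the counted pairs of the class together, 164 pairs of 191 reactions, the same change of the kind of energy moves a barrier by 0.9 kcal/mol in the median and a pair's gap by 0.2 kcal/mol, sizes without sign; eight of ten gaps move by 0.4 kcal/mol or less; where the gap is called in electronic energy, in 113 pairs, the order holds in the zero-point-corrected energy in 108, turns in none and is too close to call in 5; the count takes in this pair too.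

With a further pair of the class in view, the gap in the zero-point-corrected energy is usually found within 0.4 kcal/mol of the gap in electronic energy; against a gap's 0.2 kcal/mol, a barrier's own median move is 0.9 kcal/mol: twice as much or more; these numbers leave aside how near the harmonic treatment comes to the truth.

This pair's gap moves by 0.4 kcal/mol, within the allowance of 0.4 kcal/mol; the pair's order holds: the methyl member has the lower barrier in electronic energy and in the zero-point-corrected energy.

How often such an estimate holds was counted on some computed cases of the class; for further cases it may hold less often.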